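How high is the climb in `C/[C:6](=[CH:4]/[C:5](c1ccccc1F)=[O:1])[O:8][CH:9]=O>>C[C:6](/[CH:4]=[C:5](/c1ccccc1F)[O:1][CH:9]=O)=[O:8]`, and where along the way does the transition state lie?

Start with what the drawing gives you. C6 carries a methyl group and O8, and it is double-bonded to C4. C4 bears one hydrogen and links C6 to C5. C5 carries a phenyl ring with a fluorine beside the point of attachment, and it is double-bonded to O1. C9 is a formyl carbon, joined by a single bond to O8. As drawn, from left to right, this step is a 1,5-shift of an acyl group between the two oxygens of an enol ester of a 1,3-dicarbonyl compound. So O1-C9 forms and O8-C9 breaks. Across the backbone, C5-C4 rises to a double bond and C6-O8 rises to a double bond. O1-C5 drops to a single bond, and C4-C6 drops to a single bond.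

From these structures one would expect O1 to attack C9 as a nucleophile. The forecaster reasoned that a tetrahedral centre should build at C9 before O8 departs, so O1-C9 should run ahead of O8-C9. The forecaster pictured a path in two stages. The forecaster judged the step close to thermoneutral, so the transition state should be central. The forecaster expected the height of the barrier to come from partial loss of conjugation, balanced by the short formyl group.

Now let us walk the path. The level is B3LYP-D3(BJ)/def2-SVP in the gas phase and the energies are given in electronic energy, unless something else is named; a barrier is counted from the minimum at the reactant end of the path. The charges are IAO charges and the bond orders are of Wiberg's kind, in the IAO basis. Keep your eye on O1-C9 and O8-C9: at 1% of the stretch of the path in which the bonds change the electronic energy at B3LYP-D3(BJ)/def2-SVP in the gas phase is 1.5 kcal/mol above the minimum at the reactant end of the path, with O1-C9 at 2.34 Å (bond order 0.07), O8-C9 at 1.39 Å (0.95).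

Where does the transition state lie? The transition state lies at 53% of the stretch of the path in which the bonds change. The blind forecast that the transition state would be central holds: judged by how far the bond changes have come, the transition state is central.

And how high does it stand? The calculation gives a 10.4 kcal/mol barrier in electronic energy above the minimum at the reactant end of the path at B3LYP-D3(BJ)/def2-SVP in the gas phase. Beside it stands an 11.8 kcal/mol barrier in electronic energy above the minimum at the reactant end of the path at ωB97M-V/def2-TZVP//B3LYP-D3(BJ)/def2-SVP in the gas phase. On the height, the blind forecast of 26.0 kcal/mol for the barrier in electronic energy above the minimum at the reactant end of the path at B3LYP-D3(BJ)/def2-SVP in the gas phase was 15.6 kcal/mol too high.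

Do O1-C9 and O8-C9 change together or one after the other? At the transition state, O1-C9 and O8-C9 are about equally far along. The blind forecast that O1-C9 would change before O8-C9 along the path stays open: the calculation does not settle it. For the shape of the path as a whole, the forecast that the path would run in two stages does not hold: along the path the bonds change in one stage.

Then look once more at O1-C9 and O8-C9: at 75% of the stretch of the path in which the bonds change the electronic energy at B3LYP-D3(BJ)/def2-SVP in the gas phase is 5.8 kcal/mol above the minimum at the reactant end of the path, with O1-C9 at 1.45 Å (bond order 0.83), O8-C9 at 2.01 Å (0.21). The point at 75% of that stretch is not the path's end: its energy stands 5.7 kcal/mol above the minimum at the product end of the path. The step as a whole has a reaction energy of 0.1 kcal/mol in electronic energy between the minima at the two ends of the path at B3LYP-D3(BJ)/def2-SVP in the gas phase.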